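`FC(F)(F)[C:4]1=[C:5](c2ccccc2)[O:3][C:1](=[O:10])[C:9]1=[O:8]`

Read off the drawing, the reacting atoms have these neighbours: a trifluoromethyl group on C4, a phenyl group on C5, and a doubly bonded oxygen on each of C1 and C9, as the labelled reaction displays: `FC(F)(F)[C:4]1=[C:5](c2ccccc2)[O:3][C:1](=[O:10])[C:9]1=[O:8]>>[O+:10]#[C-:1].FC(F)(F)[C:4]([C:5](c1ccccc1)=[O:3])=[C:9]=[O:8]`. The step drawn here, read from left to right, is a loss of carbon monoxide from a furan-2,3-dione to an alpha-oxoketene.

The reactant contains one five-membered ring with one oxygen among its ring atoms. Going round from that oxygen, O3 is bonded to C1 and C5; C1 carries O10 through a double bond and is joined to C9; C9 carries O8 through a double bond and is joined to C4; C4 and C5 share the ring's carbon-carbon double bond. On the product side stand two molecules, which hold all the atoms of the reactant between them. One is carbon monoxide, made up of C1 and O10 and drawn with a triple bond, a formal negative charge on C1 and a formal positive charge on O10. The other is the alpha-oxoketene, an open chain in which C4 stands between the ketene carbon C9 and the ketone carbon C5. O3-C1 breaks, and C1-C9 breaks in the same step. No pair of atoms that is unbonded in the reactant is bonded in the products. The other drawn changes are changes of multiplicity: O3-C5 rises to a double bond, C4-C5 drops to a single bond, C9-C4 rises to a double bond, and C1-O10 rises to a triple bond. O3 ends as a terminal oxygen on C5, and C9 ends bonded to two atoms, C4 and O8.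

Electronic energies in the gas phase are used throughout; by reaction energy is meant the difference between the separate, relaxed molecules of the two sides; both levels are run on one set of geometries, from B3LYP-D3(BJ)/def2-SVP. From B3LYP-D3(BJ)/def2-SVP to B3LYP-D3(BJ)/def2-TZVP this step's reaction energy goes from 23.3 kcal/mol to 15.4 kcal/mol; that is a shift of -7.9 kcal/mol. In this class, with 350 steps counted, shifts run from -7.7 kcal/mol to -6.1 kcal/mol in eight cases of ten, with a median of -6.6 kcal/mol; among those counted, this step lies under that span. For a further step of this class, take 6.6 kcal/mol off the value at B3LYP-D3(BJ)/def2-SVP, and the result estimates its reaction energy at B3LYP-D3(BJ)/def2-TZVP, with a margin of 1.1 kcal/mol, as far as that span reaches from the median; such a margin covers the move from one level to the other and says nothing of the error left at the second. Worked on this step, 23.3 kcal/mol less 6.6 kcal/mol makes 16.7 kcal/mol, against 15.4 kcal/mol at B3LYP-D3(BJ)/def2-TZVP, a gap of 1.3 kcal/mol, outside the margin.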